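Exam question: for the step `CO[CH2:7][C@@H:6](C)[CH2:4][OH:9]>>CO/[CH:7]=[CH:6]\C.[O:9]=[CH2:4].[H][H]`, which bonds change between which atoms, how far and which way is its barrier corrected, and what margin belongs to a further step of its class? At the saddle point the bonds change in a ring of six reacting atoms, which runs H7, C7, C6, C4, O9, H9 and back to H7. The bonds that change in this step: a hydrogen-hydrogen bond forms, a carbon-carbon bond breaks, a carbon-hydrogen bond breaks, a hydrogen-oxygen bond breaks, a carbon-carbon single bond becomes a double bond and a carbon-oxygen single bond becomes a double bond; the members of its class, steps that start from one molecule, drawn from two public data sets and recomputed here, share this pattern. Of a structure only the changing bonds, and which of them have an atom in common, decide on membership; 8 non-hydrogen atoms is the largest member's size.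

The reactant `CO[CH2:7][C@@H:6](C)[CH2:4][OH:9]` is a chain of three carbons, C7, C6 and C4, with an ether oxygen at one end and an alcohol at the other. C7 is a methylene carbon joined to the methoxy group, and H7 is one of its two hydrogens. C6, the middle carbon, is a stereocentre that bears a methyl group and one hydrogen. C4 is a methylene carbon joined to O9, and O9 bears H9. Three molecules stand on the right of the arrow. C7-H7 breaks and O9-H9 breaks, and the new H7-H9 bond gives dihydrogen, `[H][H]`. C6-C4 breaks and separates C4 from the rest of the chain. C4-O9 rises to a double bond in formaldehyde, `C=O`. C7-C6 rises to a double bond in `C/[CH:6]=[CH:7]\OC`, an enol ether: C7 now bears the methoxy group and one hydrogen, C6 the methyl group and one hydrogen, and the two groups stand on the same side of the new double bond as drawn.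

B3LYP-D3(BJ)/def2-SVP for energies, geometries and harmonic frequencies alike, an ideal gas at 298.15 K and 1 atm; in this class one molecule passes through the saddle point, and barriers count from the minimum at the reactant end of the path. Three terms lead from the electronic barrier to the free energy of activation: zero-point energy, thermal enthalpy, and minus the temperature times the entropy, each as a change. The electronic barrier of this step, 78.0 kcal/mol, becomes 70.6 kcal/mol in free energy: the correction amounts to -7.4 kcal/mol. One molecule keeps its translation and nearly all its rotation: the entropy term alone comes to -0.3 kcal/mol. The class is counted over 41 steps: their median correction is -7.5 kcal/mol, and four in five of them fall between -8.7 kcal/mol and -5.5 kcal/mol; the step told here lies inside that range. For a further step of the class: its electronic barrier less 7.5 kcal/mol, margin 2.0 kcal/mol: enough in at least four of five counted steps. For this step the median correction gives 70.5 kcal/mol, the computed barrier 70.6 kcal/mol: a gap of 0.1 kcal/mol, inside the margin. B3LYP-D3(BJ)/def2-SVP puts this step's electronic barrier too low: on the same geometries ωB97M-V/def2-TZVP gives 87.6 kcal/mol.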